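Let us put the step on the board and read it slowly: `COC(=O)[C:7]#[N+:5][N-:6]C.COC(=O)CC[C:3]#[CH:8]>>COC(=O)CC[c:3]1[c:7](C(=O)OC)[n:5][n:6](C)[cH:8]1`. The forecaster reasoned that the ester group on C7 should lower the frontier orbitals of that molecule and leave C7 as the electrophilic end, with the highest electron density at N6.

As drawn, from left to right, this step is a 1,3-dipolar cycloaddition of a nitrile imine to an alkyne. Partner A is `C[N-:6][N+:5]#[C:7]C(=O)OC`, which bears N5, N6 and C7, and partner B is `[CH:8]#[C:3]CCC(=O)OC`, which bears C3 and C8.

Let us stay with the drawing a moment longer. N5 sits between C7 and N6, a methyl group stands on N6, and C8 is the terminal carbon of the triple bond. The drawing asks for two new bonds, C7-C3 and N6-C8, and the ring that closes holds C3, C7, N5, N6 and C8, five atoms in all. In partner B the ester group stands two methylene units away from the triple bond.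

The forecaster argued that so distant an ester could not conjugate with the triple bond. It assumed that partner B would behave as a plain terminal alkyne. The forecaster judged the barrier from this pairing of a stabilised partner A with an unactivated partner B. The forecaster thought the orientation drawn would be slightly less well matched electronically, which should add a little to the barrier. The forecaster expected a strongly exothermic exchange of two pi bonds and the dipole for the ring, so the transition state should be early and the forming bonds long. It reasoned that the pi bond of partner B should polarise toward the ester-bearing carbon, and that C7-C3 should be the shorter of the two forming bonds at the saddle point.

Now we turn to the calculation. The path has a single stage, and the saddle point carries a single imaginary frequency of 347i cm-1. We need a convention for the climb. Unless something else is named, an energy here is an electronic energy at ωB97M-V/def2-TZVP on geometries from B3LYP-D3(BJ)/def2-SVP in the gas phase, and a barrier is counted from the separated molecules.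

How high is the saddle point? The barrier in electronic energy above the separated molecules in the gas phase, always with the saddle point and the minima on both sides as optimised at B3LYP-D3(BJ)/def2-SVP, comes to 6.2 kcal/mol at M06-2X/6-311+G(d,p), 9.5 kcal/mol at ωB97X-D/def2-TZVP and 6.7 kcal/mol at ωB97M-V/def2-TZVP. The blind forecast of 14.0 kcal/mol for the barrier in electronic energy above the separated molecules at ωB97M-V/def2-TZVP//B3LYP-D3(BJ)/def2-SVP in the gas phase came out 7.3 kcal/mol too high. For the whole step, the calculation arrives at a -117.2 kcal/mol reaction energy in electronic energy between the separate, relaxed molecules of the two sides at ωB97M-V/def2-TZVP//B3LYP-D3(BJ)/def2-SVP in the gas phase.

Next we write the two forming bonds side by side on the board. We start at the carbon end: the optimised structure has a C7-C3 distance of 2.37 Å at the transition state, and the forecast of 2.25 Å for C7-C3 came out 0.12 Å too short, which counts as a hit. At the nitrogen end the saddle point shows an N6-C8 distance of 2.37 Å. The forecast of 2.45 Å for N6-C8 came out 0.08 Å too long, which counts as a hit. For scale, the closed ring has a C7-C3 distance of 1.43 Å at the product end of the path and an N6-C8 distance of 1.37 Å.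

Now the motion across the saddle point. C7-C3 makes up 61% of the stretching of the two forming bonds in the imaginary mode, and N6-C8 makes up 39% of the stretching of the two forming bonds in the imaginary mode.

To say how far the atoms have come, we need one more convention. The charges are IAO charges and the bond orders are of Wiberg's kind, in the IAO basis, at B3LYP-D3(BJ)/def2-SVP. The bond order of C7-C3 at the transition state, 0.22, and that of N6-C8, 0.20, are about the same. Two further bonds belong on the board, and the saddle point has C7-N5 with a bond order of 2.00 at the transition state and C3-C8 with a bond order of 2.64. What of the electrons passing between the molecules? Partner A has given up 0.03 e of charge at the transition state, and partner B has taken up 0.03 e of charge at the transition state.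

We can now measure progress directly. C7-C3 has made 17% of its change in bond order at the transition state, and N6-C8 has made 15% of its change in bond order. At the transition state, C7-C3 and N6-C8 are about equally far along, with a synchronicity of 0.96 at the transition state. The two forming bonds have made 16% of their change in bond order on average at the transition state. As to the place of the saddle point on the path, the blind forecast that the transition state would be early holds: the saddle point is early.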